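I start with what the forecaster had in front of it. It saw the structures, the bonds that change, the level and the medium. It saw no number of the calculation. I get the same drawing, so I read that drawing now: `CO[C:2]1=[C:5](C2CCC2)[CH2:8][S:3](=O)(=O)[CH2:4]1>>CO[C:2]([C:5](C1CCC1)=[CH2:8])=[CH2:4].O=[S:3]=O`. The step drawn here, read from left to right, is a cheletropic loss of sulfur dioxide from a 3-sulfolene to a diene.

I go through the left side atom by atom. The reactant holds a five-membered ring. Its members are C2, C5, C8, S3 and C4. S3 carries two oxygens. C8 and C4 are methylene carbons, and each is bonded to S3. C2 and C5 are joined by the drawn double bond. C2 carries the methoxy group. C5 carries the cyclobutyl group.

Now the right side. S3 leaves with its two oxygens as a separate molecule. C8-S3 breaks. C4-S3 breaks. C8-C5 rises to a double bond. C2-C4 rises to a double bond. C5-C2 drops to a single bond. The organic product is a diene with C4 and C8 as its methylene ends. The methoxy group stays on C2 and the cyclobutyl group stays on C5. That settles the bookkeeping.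

Next I retell the forecast, starting with the lengths. The forecaster reasoned that the two reacting carbons are alike, both being unsubstituted methylene carbons. It expected a nearly symmetric saddle point, with the two breaking bonds close in length. The forecaster thought the methoxy group on C2 would stabilize developing positive character at C4 a little more than the cyclobutyl group would at C8, a premise that is probably mistaken, since methoxy donation through the ring double bond reaches a positive charge at C8 and not one at C4. On that premise it expected C4-S3 to be marginally the longer bond.

Then the barrier. The forecaster reasoned that neither substituent stands on a reacting atom, so their effect on the barrier should be modest. The barrier was expected to stay near that of the parent ring.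

Then the look of the saddle point. The forecaster expected a central transition state. Both carbon-sulfur bonds should be well stretched, and the carbon framework should be only partly flattened toward the diene. The forecaster argued that the energy cost of the reaction would push the saddle point somewhat past the midpoint. It reasoned that the concerted path should keep it from being truly late.

Now I turn to the calculation, and I take the path itself. The path runs in one stage. The saddle point on it has a single imaginary frequency of 301i cm-1.

I take the lengths one bond at a time. For the bond to C8, the calculation has C8-S3 measuring 1.83 Å at the reactant end of the path and C8-S3 measuring 2.35 Å at the transition state. The forecast of 2.38 Å for C8-S3 is 0.03 Å longer than the calculated value and counts as a hit.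

I move to the other side of the ring. For the bond to C4, the optimised structures have C4-S3 measuring 1.83 Å at the reactant end of the path and C4-S3 measuring 2.08 Å at the transition state. The forecast of 2.42 Å for C4-S3 is 0.34 Å longer than the calculated value. The guess that C4-S3 would be the longer bond does not hold, and the saddle point is less symmetric than forecast.

Lengths alone leave the electrons out, so I want a second measure. By bond order is meant the Wiberg bond order in the IAO basis, by charge the IAO charge, at B3LYP-D3(BJ)/def2-SVP. The two sulfur bonds come first. The bond order of C8-S3 at the transition state, 0.33, is smaller than that of C4-S3, 0.50. C8-S3 stands at 56% of its change in bond order at the transition state. C4-S3 stands at 37% of its change in bond order.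

What about the carbon framework? The saddle point has a bond order of 1.37 for C8-C5, a bond order of 1.21 for C2-C4 and a bond order of 1.40 for C5-C2.

I also look at the motion across the saddle point. Of the stretching of the two breaking bonds in the imaginary mode, C8-S3 makes up 68%. Of the stretching of the two breaking bonds in the imaginary mode, C4-S3 makes up 32%.

I take one number for the pair. On average the two breaking bonds stand at 47% of their change in bond order at the transition state. Where on the path does the saddle point stand? The blind forecast that the transition state would be central holds: the transition state is central.

Energies are what remain. The level is ωB97M-V/def2-TZVP//B3LYP-D3(BJ)/def2-SVP in the gas phase and the energies are given in electronic energy, unless something else is named; a barrier is counted from the minimum at the reactant end of the path. I take the two ends of the path, and the calculation has a reaction energy in electronic energy between the minima at the two ends of the path at ωB97M-V/def2-TZVP//B3LYP-D3(BJ)/def2-SVP in the gas phase that comes to 10.3 kcal/mol.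

The climb is the last question. Here the calculation gives a barrier of 30.8 kcal/mol in electronic energy above the minimum at the reactant end of the path at ωB97M-V/def2-TZVP//B3LYP-D3(BJ)/def2-SVP in the gas phase. The blind forecast of 33.0 kcal/mol for the barrier in electronic energy above the minimum at the reactant end of the path at ωB97M-V/def2-TZVP//B3LYP-D3(BJ)/def2-SVP in the gas phase lies 2.2 kcal/mol over the calculated value.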